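Take the drawing first: `C(C)(C)(C)c1nc(N)nc(N2CC[N:7](CC2)CCN(C)C)c1.C[CH2:6][Br:2]>>CN(C)CC[N+:7]1([CH2:6]C)CCN(CC1)c1nc(nc(C(C)(C)C)c1)N.[Br-:2]`. What sits on the reacting atoms? N7 is a ring nitrogen with three carbon neighbours, and one of those carbons opens a two-carbon chain that ends in a dimethylamino group. Across the ring stands a second nitrogen, which bears an aminopyrimidine with a tert-butyl group. In the bromoethane, C6 is a methylene carbon bonded to a methyl group and to Br2. Now compare the two sides of the drawing. N7-C6 forms and C6-Br2 breaks. In the product N7 carries four carbons and a formal positive charge, and Br2 stands alone as bromide.

In kind, the step is a displacement of halide from an alkyl halide by a tertiary amine.

What can you ask of this step? How high is its barrier? Does that height depend on the kind of energy you quote, and on where you place the zero?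

Before any energy, one convention: energies are gas-phase electronic energy, counted from the separate molecules, except where stated. Both energies and geometries were computed with OrbMol v2, which is a neural network potential.

So how high is it? This step has a 24.1 kcal/mol barrier above the separated molecules, in electronic energy. Is that the whole answer? The next kind of energy to look at is free energy, and it brings a choice of its own, the treatment of low modes. In Grimme's treatment each vibration's entropy lies between that of a harmonic oscillator and that of a free rotor, the softer vibrations lying toward the rotor, while zero-point energy and enthalpy stay harmonic. Free energy (298 K and 1 atm, low modes treated after Grimme) instead of electronic energy lifts the barrier measured from the separated molecules by 14.0 kcal/mol. The step then faces a 38.1 kcal/mol barrier above the separate molecules, in free energy. The barrier is that of a single starting conformer.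

Now the zero. Two partners offer two places to put it, so what does the other one give? The step has a 35.0 kcal/mol barrier above the complex of the two partners, in electronic energy. How far apart do the two zeros lie? The electronic barrier is 10.9 kcal/mol higher from the complex of both partners than from the isolated molecules. Turn to free energy once more, and the saddle point stands at a 34.6 kcal/mol barrier above the complex of both partners, in free energy. The potential was trained to match ωB97M-V in def2-TZVPD.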